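`C[C:4](=[O:1])[N:5](c1cccc(F)c1)[SiH3:9]>>C/[C:4]([O:1][SiH3:9])=[N:5]\c1cccc(F)c1`

`CC(C)(C)[N:5]([C:4](C)=[O:1])[SiH3:9]>>CC(C)(C)/[N:5]=[C:4](\C)[O:1][SiH3:9]`

As drawn, from left to right, either reaction is a 1,3-shift of a silyl group from nitrogen to oxygen.

One thing differs between the two structures: the group on N5, a 3-fluorophenyl group in the 3-fluorophenyl member and a tert-butyl group in the tert-butyl member. Everything else is shared. Each reactant is an acetamide: C4 carries a methyl group, has a double bond to O1 and a single bond to N5, and N5 also holds a silyl group, which is Si9 with three hydrogens on it. In the 3-fluorophenyl member, N5 is bonded to one carbon of a benzene ring, and the fluorine stands on a meta ring carbon. In the tert-butyl member, N5 is bonded to a carbon that holds three methyl groups. In both reactions Si9-O1 forms and Si9-N5 breaks, while N5-C4 rises to a double bond and C4-O1 drops to a single bond. The changed group sits directly on N5, one of the reacting atoms, and its own bond to N5 stays intact as drawn. Each product is a silyl imidate: C4 holds the methyl group, a double bond to N5 and a single bond to O1, and O1 holds the silyl group.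

All barriers here come from one level, B3LYP-D3(BJ)/def2-SVP, in the gas phase; a barrier means, for both members, the height above the reactant at its lowest located minimum; no lower barrier is named where the two lie within 1.0 kcal/mol; the geometries come from B3LYP-D3(BJ)/def2-SVP for both kinds of energy, the harmonic frequencies from the same level; 298.15 K and 1 atm, ideal gas, are the conditions of the free energies.

For the 3-fluorophenyl member the barrier in electronic energy is 12.2 kcal/mol, for the tert-butyl member it is 7.6 kcal/mol, a gap of 4.6 kcal/mol with the tert-butyl member as the lower.

The barriers in free energy are 13.4 kcal/mol for the 3-fluorophenyl member and 6.2 kcal/mol for the tert-butyl member; the tert-butyl member's is the lower by 7.2 kcal/mol.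

With the change of the kind of energy the 3-fluorophenyl member's barrier moves by +1.2 kcal/mol and the tert-butyl member's by -1.4 kcal/mol; the tert-butyl member's barrier less the 3-fluorophenyl member's makes a gap of -4.6 kcal/mol before the change and of -7.2 kcal/mol after, a move of 2.6 kcal/mol.

Taking the counted pairs of the class together, 236 pairs of 163 reactions, a gap moves by 0.5 kcal/mol in the median where a barrier moves by 0.6 kcal/mol (sizes alone), and by 1.2 kcal/mol or less in eight pairs of ten; taken over the 158 pairs whose gap is called in electronic energy: the same order in free energy in 127, the other order in 2, too close to call in 29; this pair is among those counted.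

With a further pair of the class in view, the gap in electronic energy stands for the gap in free energy, give or take 1.2 kcal/mol in eight cases of ten; a single barrier moves further, though by less than twice as much: 0.6 kcal/mol in the median against 0.5 kcal/mol; the 1.2 kcal/mol comes from the spread of the gaps' moves and says nothing of the error of the harmonic treatment.

This pair's own move of the gap, 2.6 kcal/mol, lies beyond the 1.2 kcal/mol that covers eight cases of ten; and the order stands: the lower barrier is the tert-butyl member's in electronic energy and in free energy.

How often such an estimate holds was counted on some computed cases of the class; for further cases it may hold less often.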